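`CC(C)[C:3]#[CH:4].C[B:8](Cl)[Cl:5]>>CC(C)/[C:3](=[CH:4]/[B:8](C)Cl)[Cl:5]`

`FC(F)(F)[C:3]#[CH:4].C[B:8](Cl)[Cl:5]>>C[B:8](Cl)/[CH:4]=[C:3](/C(F)(F)F)[Cl:5]`

As drawn, from left to right, either reaction is a haloboration of an alkyne, boron and the halogen adding to one side over four centres.

The isopropyl member and the trifluoromethyl member share one boron partner, a three-coordinate borane whose boron atom, B8, carries a methyl group and two chlorine atoms, one of them labelled Cl5. Each member also has a terminal alkyne, in which C4 bears a hydrogen atom and is joined by a triple bond to C3. The bond changes are the same in the two reactions: C4-B8 forms, C3-Cl5 forms, and B8-Cl5 breaks. C4-C3, a triple bond in the alkyne, is a double bond in the product. The four centres are C3, C4, B8 and Cl5. The one group that differs stands on C3: an isopropyl group in the isopropyl member, a trifluoromethyl group in the trifluoromethyl member. It is bonded directly to a reacting atom, the one that takes on the new bond to Cl5, and none of its own bonds forms or breaks. Each product is an alkene. C4 keeps its hydrogen atom and now bears a boron atom with the methyl group and the remaining chlorine; C3 bears Cl5 and the varied group. B8 and Cl5 stand on the same side of the double bond in each product.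

Each structure is optimised at B3LYP-D3(BJ)/def2-SVP, and the harmonic frequencies are computed on it at the same level; both members' barriers are counted from the separated molecules; no lower barrier is named where the two lie within 1.0 kcal/mol; the numbers compared are barriers at B3LYP-D3(BJ)/def2-SVP in the gas phase; the zero-point-corrected energy is the electronic energy plus the zero-point energy of the harmonic vibrations. In electronic energy one finds a barrier of 8.7 kcal/mol for the isopropyl member and of 19.7 kcal/mol for the trifluoromethyl member: the two lie 11.0 kcal/mol apart, and the isopropyl member has the lower barrier. In the zero-point-corrected energy the calculation gives 9.5 kcal/mol for the isopropyl member and 20.2 kcal/mol for the trifluoromethyl member, a gap of 10.7 kcal/mol with the isopropyl member as the lower. The change from electronic energy to the zero-point-corrected energy moves the isopropyl member's barrier by +0.8 kcal/mol and the trifluoromethyl member's by +0.5 kcal/mol; the gap, the trifluoromethyl member's barrier less the isopropyl member's, goes from +11.0 kcal/mol to +10.7 kcal/mol: a move of 0.3 kcal/mol. Among 35 counted pairs that 39 reactions of the class form, a single barrier moves by a median of 0.5 kcal/mol, the gap of a pair by a median of 0.1 kcal/mol, signs left aside; eight of ten gaps stay within 0.4 kcal/mol; the order that is called in electronic energy, in 30 pairs, stands in the zero-point-corrected energy in 29, is turned round in none and is too close to call in 1; the count takes in this pair too. For a further pair of this class, what the gap is in electronic energy serves as the estimate in the zero-point-corrected energy, and eight of ten stay within 0.4 kcal/mol of that; against a gap's 0.1 kcal/mol, a barrier's own median move is 0.5 kcal/mol: twice as much or more; these numbers leave aside how near the harmonic treatment comes to the truth. Worked on this pair: a move of 0.3 kcal/mol, within the allowance of 0.4 kcal/mol; and the order stands: the lower barrier is the isopropyl member's in electronic energy and in the zero-point-corrected energy.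

How often such an estimate holds was counted on some computed cases of the class; for further cases it may hold less often.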